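In the reactant `CC(=O)N[CH2:3][CH2:1][N+:9](C)(C)[O-:5]`, C1 is bonded to N9, which carries two methyl groups, a formal positive charge and O5 with its formal negative charge. Next to C1 stands C3, which bears H3 and the nitrogen of an acetamido group.

Which bonds change? H3-O5 forms, H3-C3 and C1-N9 break, and C3-C1 rises to a double bond. The products are `C=CNC(C)=O` and `CN(C)O`.

What should such a step cost? The forecaster pictured one concerted cyclic motion with no charged intermediate. The forecaster judged that the cyclic transition state would cost energy and that a weak carbon-nitrogen bond to an oxidized nitrogen would offset it. It argued that the acetamido nitrogen would help the alkene-like part of the transition state and hinder the loss of the hydrogen, with the two effects roughly cancelling.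

Which way should the reaction energy go? The forecaster expected the two neutral products to lie below the reactant. It reasoned that conjugation of the nitrogen with the new double bond and the neutralized charges would outweigh the lost carbon-nitrogen sigma bond.

How high is the saddle point? For all that follows, barriers are counted from the reactant at its lowest located minimum; unless something else is named they are given in electronic energy, in the gas phase, at ωB97M-V/def2-TZVP//B3LYP-D3(BJ)/def2-SVP. The calculation gives a barrier in electronic energy above the reactant at its lowest located minimum at ωB97M-V/def2-TZVP//B3LYP-D3(BJ)/def2-SVP in the gas phase that comes to 32.9 kcal/mol. The blind forecast of 28.0 kcal/mol for the barrier in electronic energy above the reactant at its lowest located minimum at ωB97M-V/def2-TZVP//B3LYP-D3(BJ)/def2-SVP in the gas phase lies 4.9 kcal/mol under the calculated value.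

And the balance between the two sides? Here the calculation arrives at an 8.9 kcal/mol reaction energy in electronic energy between the separate, relaxed molecules of the two sides at ωB97M-V/def2-TZVP//B3LYP-D3(BJ)/def2-SVP in the gas phase. The blind forecast of -8.0 kcal/mol for the reaction energy in electronic energy between the separate, relaxed molecules of the two sides at ωB97M-V/def2-TZVP//B3LYP-D3(BJ)/def2-SVP in the gas phase lies 16.9 kcal/mol under the calculated value.

What happens to the barrier as the kind of energy changes? Zero-point energy is the vibrational energy that a molecule keeps even in its lowest vibrational state. With that term included, the step shows a barrier in electronic energy with zero-point energy above the reactant at its lowest located minimum at ωB97M-V/def2-TZVP//B3LYP-D3(BJ)/def2-SVP in the gas phase that comes to 28.7 kcal/mol. Enthalpy comes next, with a barrier in enthalpy above the reactant at its lowest located minimum at ωB97M-V/def2-TZVP//B3LYP-D3(BJ)/def2-SVP in the gas phase that comes to 28.7 kcal/mol. The step then shows a barrier in free energy (harmonic, 1 atm) above the reactant at its lowest located minimum at ωB97M-V/def2-TZVP//B3LYP-D3(BJ)/def2-SVP in the gas phase that comes to 29.7 kcal/mol. Changing the standard state brings a barrier in free energy (harmonic, 1 M) above the reactant at its lowest located minimum at ωB97M-V/def2-TZVP//B3LYP-D3(BJ)/def2-SVP in the gas phase that comes to 29.7 kcal/mol. The treatment of the low modes gives a barrier in free energy (low modes after Grimme, 1 atm) above the reactant at its lowest located minimum at ωB97M-V/def2-TZVP//B3LYP-D3(BJ)/def2-SVP in the gas phase that comes to 29.0 kcal/mol. With the standard state changed as well, the result is a barrier in free energy (low modes after Grimme, 1 M) above the reactant at its lowest located minimum at ωB97M-V/def2-TZVP//B3LYP-D3(BJ)/def2-SVP in the gas phase that comes to 29.0 kcal/mol.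

From where is the count made? Every barrier so far starts from the reactant at its lowest located minimum. The path has a minimum of its own at its reactant end. Back in electronic energy and counted from that point, the calculation gives a barrier in electronic energy above the minimum at the reactant end of the path at ωB97M-V/def2-TZVP//B3LYP-D3(BJ)/def2-SVP in the gas phase that comes to 27.3 kcal/mol.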